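`Clc1ccccc1S[C:4]([O:8][CH2:2][CH:7]=[CH2:1])=[S:3]`

C4 is the centre of the reactant `Clc1ccccc1S[C:4]([O:8][CH2:2][CH:7]=[CH2:1])=[S:3]`: it carries S3 by a double bond, O8 by a single bond, and a further sulfur atom whose other partner is a benzene ring with chlorine ortho to that sulfur. O8 bears an allyl group through C2, a methylene carbon joined to C7, which bears one hydrogen and is double-bonded to the terminal methylene carbon C1. The product is `Clc1ccccc1S[C:4](=[O:8])[S:3][CH2:1][CH:7]=[CH2:2]`. The step drawn here, read from left to right, is a [3,3] rearrangement of an O-allylic thiono compound to the S-allylic thiolo compound, drawn as one step. Read along the reactant, S3, C4, O8, C2, C7 and C1 make an open chain of six atoms, with S3 and C1 at its ends. On the product side S3-C1 is new, a single bond joining those ends, and O8-C2 is gone. C4-O8 rises to a double bond, and S3-C4 drops to a single bond. In the allyl unit, C2-C7 rises to a double bond, and C7-C1 drops to a single bond. C4 in the product is a carbonyl carbon: it carries O8 by a double bond and two sulfur atoms by single bonds, S3 and the sulfur on the chlorinated ring. S3 bears the allyl group through C1, now a methylene carbon attached to sulfur, and C2 is the terminal methylene carbon of the allyl double bond. Electronic energies in the gas phase are used throughout; a reaction energy is the difference between the reactant and the product, each at its lowest located minimum; both levels are run on one set of geometries, from B3LYP-D3(BJ)/def2-SVP. For this step the calculation gives a reaction energy of -11.7 kcal/mol at B3LYP-D3(BJ)/def2-SVP and of -13.1 kcal/mol at ωB97M-V/def2-TZVP; that is a shift of -1.4 kcal/mol. Within the class, over 344 counted steps, the shift has its median at -1.3 kcal/mol; -1.9 kcal/mol to -0.8 kcal/mol holds eight of ten; this step is among those counted and lies inside that span. As to a further step of the class, the class's rule gives that step's reaction energy at ωB97M-V/def2-TZVP as the one at B3LYP-D3(BJ)/def2-SVP less 1.3 kcal/mol, allowing 0.6 kcal/mol (how far that span reaches from its median); such a margin covers the move from one level to the other and says nothing of the error left at the second. This step by the rule: -11.7 kcal/mol less 1.3 kcal/mol comes to -13.0 kcal/mol; the calculation at ωB97M-V/def2-TZVP has -13.1 kcal/mol, a gap of 0.1 kcal/mol, inside the margin.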